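Which atoms make up the ring in which the bonds change in `C[C@H]1C[N:5]([CH3:9])[C:1]1=[O:6]>>C[C@H]1C[N:5]=[C:1]1[O:6][CH3:9]`? In this step a carbon-oxygen bond forms, a carbon-nitrogen bond breaks, a carbon-nitrogen single bond becomes a double bond and a carbon-oxygen double bond becomes a single bond; the steps of its class, steps that start from one molecule, taken from two public data sets and computed anew, all share this pattern of bonds between the same elements. The class takes in which changing bonds share an atom and leaves out all else in a structure; in size the members go up to 10 non-hydrogen atoms.

The reacting atoms are N5, C1, O6 and C9, and at the saddle point they form a ring of four atoms.

What is the starting molecule? It is a beta-lactam, with a four-membered ring of N5, C1, a methine carbon and a methylene carbon. The methine carbon is a stereocentre and bears a methyl group.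

What sits at the reacting atoms? C1 is the carbonyl carbon: it holds O6 by a double bond and is joined to N5 and to the methine carbon. N5 is joined to C1, to the methylene carbon and to its methyl carbon, C9.

Which bonds change between these atoms? N5-C9 breaks and C9-O6 forms. N5-C1 rises to a double bond, and C1-O6 drops to a single bond.

What is new in the product? O6 now bears C9, which makes a methoxy group on C1, and N5 bears no methyl group. The new double bond lies in the ring, and the product is a cyclic imidate.

The two barriers told here count from the minimum at the reactant end of the path; in this class one molecule passes through the saddle point; all at B3LYP-D3(BJ)/def2-SVP in the gas phase, the geometries and harmonic frequencies too. To the electronic barrier is added the change in zero-point energy, the energy that a molecule's vibrations keep even at absolute zero. For this step the calculation gives 85.3 kcal/mol in electronic energy and 82.6 kcal/mol with zero-point energy: its correction is -2.7 kcal/mol. In the 111 steps counted for this class the median correction is -2.5 kcal/mol, four in five from -2.8 kcal/mol to -1.6 kcal/mol; this step's correction lies inside that range. A margin of 0.9 kcal/mol around the electronic barrier less 2.5 kcal/mol took in at least four in five of these steps: keep it for a further step. The rule's answer for this step is 82.8 kcal/mol, the calculated barrier 82.6 kcal/mol; they part by 0.2 kcal/mol: inside the margin.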